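Start with the groups on and next to the reacting atoms in the reaction as drawn: `O=C[C@]1(c2ccccc2)C[C@@H:8]2[C:5](=O)[O:6][C@H:4]1[CH:1]=[CH:2]2>>O=[C:5]=[O:6].O=C[C@]1(c2ccccc2)C[CH:8]=[CH:2][CH:1]=[CH:4]1`. The step drawn here, read from left to right, is a retro-Diels-Alder loss of carbon dioxide from the bicyclic adduct of a 2-pyrone and an alkene.

C8 and C4 are the two bridgehead carbons of the reactant, and each carries one hydrogen. Three bridges of two atoms each join them. The first is the ester group, with its carbonyl carbon C5 on C8 and its ring oxygen O6 on C4. The second is the ring double bond between C2 and C1. The third is a methylene carbon on C8, joined to a carbon on C4 that carries a phenyl group and an aldehyde group. Those two groups stand next to a reacting atom, on a carbon that is itself outside the bonds that change.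

Two bonds break: C8-C5 breaks at one bridgehead, and C4-O6 breaks at the other. The ester bridge leaves as carbon dioxide, and in that molecule O6-C5 rises to a double bond beside the carbonyl already drawn on C5. The six carbons left behind make up the ring of the second product. In that ring C8-C2 rises to a double bond, C2-C1 drops to a single bond, and C1-C4 rises to a double bond. C8 and C4 are stereocentres in the reactant and are no longer stereocentres in the diene.

A barrier is counted from the reactant at its lowest located minimum; the geometries are those optimised in the gas phase, and a solvent model enters by single-point energies on them; the level is B3LYP-D3(BJ)/def2-SVP throughout, and the kind of energy is electronic. In the gas phase this step's barrier is 31.8 kcal/mol; in a conductor-like polarizable continuum model of acetonitrile it is 29.9 kcal/mol: the change of medium shifts the barrier by -1.9 kcal/mol. Among the steps counted for the class, 400 in all, the median shift of the barrier is -1.8 kcal/mol; eight of ten lie between -2.4 kcal/mol and -0.8 kcal/mol; this step is one of the counted; it lies within that span. Where a further step of this class comes in, the estimate of the barrier in the conductor-like model of acetonitrile is the value in the gas phase less 1.8 kcal/mol, plus or minus 1.0 kcal/mol, the farthest that the span runs from its median; the margin takes up the spread of the shift: how near a continuum model comes to a real solvent is another matter; with 1.0 kcal/mol of margin on 1.8 kcal/mol, eight cases of ten share the sign of the shift, while its size runs from -2.4 kcal/mol to -0.8 kcal/mol. On the present step 31.8 kcal/mol less 1.8 kcal/mol comes out at 30.0 kcal/mol, beside 29.9 kcal/mol computed in the conductor-like model of acetonitrile, a distance of 0.1 kcal/mol, inside the margin; without the 1.8 kcal/mol of the rule the gap is 1.9 kcal/mol. This step's gas-phase barrier is better taken from ωB97M-V/def2-TZVP, which on the same geometries gives 39.1 kcal/mol.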